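How far does the barrier of this one step differ from level to level when every level uses one set of geometries?

The ring of atoms in which the bonds change holds six atoms at the saddle point of `CC(=O)O[C:2]([CH:5]=[CH2:8])=[CH2:7].c1coc(C[CH:4]=[O:1])c1>>CC(=O)O[C:2]1=[CH:5][CH2:8][C@@H:4](Cc2ccco2)[O:1][CH2:7]1`: C4, C8, C5, C2, C7 and O1. As drawn, from left to right, this step is a hetero-Diels-Alder reaction of a diene with a heterodienophile. In the diene `[CH2:8]=[CH:5][C:2](=[CH2:7])OC(C)=O` the chain runs C7, C2, C5, C8, and C2 bears the acetoxy group. The heterodienophile `[O:1]=[CH:4]Cc1ccco1` brings the aldehyde group with C4 and O1, and C4 is joined through a methylene group to a furan ring. Two bonds form, C8-C4 and C7-O1. C5-C2 rises to a double bond. C8-C5 drops to a single bond, C2-C7 drops to a single bond and C4-O1 drops to a single bond. The product `CC(=O)O[C:2]1=[CH:5][CH2:8][C@@H:4](Cc2ccco2)[O:1][CH2:7]1` is a ring of six atoms as drawn, with O1 in the ring and the acetoxy group still on C2.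

The saddle point and the minima on both sides were optimised at B3LYP-D3(BJ)/def2-SVP, and every other level is a single point on those geometries. What does going to each of these levels do to the barrier, how high is the barrier at each of them, and what is the reaction energy?

Here the level is B3LYP-D3(BJ)/def2-SVP in the gas phase, energies are told in electronic energy and a barrier is measured from the separated molecules, save where something else is named. For the swap of one basis set for another, set against B3LYP-D3(BJ)/def2-SVP, B3LYP-D3(BJ)/6-31G(d)//B3LYP-D3(BJ)/def2-SVP lowers the barrier, counted from the separated molecules, by 2.1 kcal/mol; both barriers are in electronic energy in the gas phase. For the first of the two levels that share one basis set, set against B3LYP-D3(BJ)/def2-SVP, M06-2X/def2-TZVP//B3LYP-D3(BJ)/def2-SVP raises the barrier, counted from the separated molecules, by 5.3 kcal/mol; both barriers are in electronic energy in the gas phase. For the second of these two, set against B3LYP-D3(BJ)/def2-SVP, ωB97M-V/def2-TZVP//B3LYP-D3(BJ)/def2-SVP raises the barrier, counted from the separated molecules, by 4.8 kcal/mol; both barriers are in electronic energy in the gas phase. The remaining level has a basis set of its own, and set against B3LYP-D3(BJ)/def2-SVP, ωB97X-D/6-311+G(d,p)//B3LYP-D3(BJ)/def2-SVP raises the barrier, counted from the separated molecules, by 4.4 kcal/mol; both barriers are in electronic energy in the gas phase.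

Now the barriers themselves, with the geometry's own level at the head and the others in the same order. The barrier in electronic energy above the separated molecules in the gas phase, always with the saddle point and the minima on both sides as optimised at B3LYP-D3(BJ)/def2-SVP, comes to 20.1 kcal/mol at B3LYP-D3(BJ)/def2-SVP, 18.0 kcal/mol at B3LYP-D3(BJ)/6-31G(d), 25.4 kcal/mol at M06-2X/def2-TZVP, 24.9 kcal/mol at ωB97M-V/def2-TZVP and 24.5 kcal/mol at ωB97X-D/6-311+G(d,p).

The last question concerns the two ends of the step, taken through the same levels. The calculation gives a reaction energy of -28.8 kcal/mol between the separate, relaxed molecules of the two sides, in electronic energy at B3LYP-D3(BJ)/def2-SVP in the gas phase. Next stands a reaction energy of -29.6 kcal/mol between the separate, relaxed molecules of the two sides, in electronic energy at B3LYP-D3(BJ)/6-31G(d)//B3LYP-D3(BJ)/def2-SVP in the gas phase. The two levels that share a basis set give a reaction energy of -30.2 kcal/mol between the separate, relaxed molecules of the two sides, in electronic energy at M06-2X/def2-TZVP//B3LYP-D3(BJ)/def2-SVP in the gas phase and a reaction energy of -30.3 kcal/mol between the separate, relaxed molecules of the two sides, in electronic energy at ωB97M-V/def2-TZVP//B3LYP-D3(BJ)/def2-SVP in the gas phase. The remaining level gives a reaction energy of -29.8 kcal/mol between the separate, relaxed molecules of the two sides, in electronic energy at ωB97X-D/6-311+G(d,p)//B3LYP-D3(BJ)/def2-SVP in the gas phase.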